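The bonds to be made and broken are named by the atom labels of the reaction `C[N+:6](C)([C:2]1([CH3:8])CCCC1)[O-:4]>>C1CC[C:2](=[CH2:8])C1.C[N:6](C)[OH:4]`. As drawn, from left to right, this step is a Cope elimination. The reactant `[CH3:8][C:2]1([N+:6](C)(C)[O-:4])CCCC1` is a neutral amine oxide built on a cyclopentane ring. Its nitrogen, N6, carries a formal positive charge and four single bonds: to two methyl groups, to O4 and to the ring carbon C2. O4 is bonded to N6 alone and carries a formal negative charge. C2 is a quaternary ring carbon: besides N6 and its two ring neighbours, it bears the methyl carbon C8, and it has no hydrogen of its own. C8 carries three hydrogens, of which H8 is the one that moves. The ring carbons next to C2 also carry hydrogens, but the labels place the reacting hydrogen on C8. Three changes concern H8 and C2. H8-C8 breaks and H8-O4 forms, which passes H8 from carbon to oxygen. C2-N6 breaks in the same step, which parts the nitrogen-oxygen unit from the ring. C8-C2 rises to a double bond. The nitrogen-oxygen bond stays intact, and the two formal charges are gone from the products, which are both neutral. In `[CH2:8]=[C:2]1CCCC1` the new feature is a double bond from the five-membered ring to a methylene group. In `C[N:6](C)[OH:4]` O4 now bears the former H8, and N6 now bears three single bonds. Both barriers are electronic energies in the gas phase, counted from the reactant at its lowest located minimum, on geometries from B3LYP-D3(BJ)/def2-SVP. At B3LYP/def2-SVP this step's barrier is 20.1 kcal/mol, at B3LYP-D3(BJ)/def2-SVP 21.8 kcal/mol: a move by +1.7 kcal/mol. Its class, 58 steps computed alike, has a median of +0.6 kcal/mol for that change, with eight of ten from -0.2 kcal/mol to +1.3 kcal/mol: this step lies over the upper end of that span. In eight of ten or more of these steps the class's median, added to the barrier at B3LYP/def2-SVP, gave the barrier at B3LYP-D3(BJ)/def2-SVP to within 0.8 kcal/mol: on a next step of the class computed alike allow for that much. For this step the sum is 20.7 kcal/mol and the barrier at B3LYP-D3(BJ)/def2-SVP 21.8 kcal/mol: 1.1 kcal/mol apart, outside the allowance; taken as it is, the barrier at B3LYP/def2-SVP misses that at B3LYP-D3(BJ)/def2-SVP by 1.7 kcal/mol; this step is one of the 58 steps counted. With the geometries unchanged, a better level, ωB97M-V/def2-TZVP, gives this step a barrier of 31.2 kcal/mol.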